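Let us begin with what is drawn on the board: `C1[C@@]([C@H]([C@@H]([C@@]23C/C(C([C@H]3[C@]([C@H](C)CC2)(C)[C@@H]1O)=O)=C\c1c(cccn1)F)C)O)(C)[CH:1]=[CH2:7].c1cc([C:3]#[N+:5][O-:9])ccc1F>>C(/c1ncccc1F)=C1/C[C@]23[C@H]([C@H](O)[C@@](C[C@H]([C@]([C@@H](CC2)C)([C@@H]3C1=O)C)O)([C@@H:1]1[CH2:7][C:3](c2ccc(cc2)F)=[N:5][O:9]1)C)C`. On the left stand two molecules. The substrate carries a vinyl group made of C1 and C7, and C1 is joined to a ring carbon that also bears a methyl group. Its skeleton has two hydroxyl groups, a ketone and a fluorinated pyridine ring on a second carbon-carbon double bond, and all of these stand unchanged on the right. The fluorophenyl nitrile oxide brings the chain C3, N5 and O9, with C3 on the aryl ring, a triple bond between C3 and N5, and formal charges on N5 and O9. On the right C7 is bonded to C3 and C1 is bonded to O9, so a new ring closes through C1, C7, C3, N5 and O9. The C7-C1 bond becomes a single bond, and C3-N5 is drawn as a double bond in the product.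

The drawing shows a cycloaddition of a nitrile oxide to a terminal alkene.

The forecaster saw the drawings, the changing bonds, the method and what was asked, and no number. The forecaster reasoned that the quaternary neighbour of C1 would delay the C1-O9 bond. It reasoned that the C7-C3 bond should run ahead at the open end of the alkene. The forecaster thought that the oxygen end of such a dipole would also be slow to bond. The forecaster expected C1-O9 to be the longer of the two distances at the saddle point.

Turning to the barrier, the forecaster reasoned that the fluorophenyl group would change little. The forecaster expected the alkyl substituent to help slightly and the quaternary neighbour to add a cost. It pictured the dipole bound to the hydroxyl groups and the large skeleton on the reactant side. The forecaster concluded that giving up part of this binding at the saddle point should add to the barrier.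

Now we turn to the calculation. The source of the geometries and energies is OrbMol v2, which is a neural network potential. The potential imitates ωB97M-V/def2-TZVPD. A small network trained on related steps at the potential's target DFT level corrected both geometries and energies. One more note for the board: gas-phase electronic energy is meant, measured from the partners' complex.

How high is the climb? The computation returns an 18.8 kcal/mol barrier. The blind forecast of 16.0 kcal/mol for the barrier ended up 2.8 kcal/mol too low. For the whole step we write down a -44.0 kcal/mol reaction energy between the path's two minima. The start is one located arrangement of the partners, in one conformer, which need not be the lowest.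

Next we look at the bonds themselves. GFN2-xTB supplied both the charges and the Wiberg bond orders. We begin with the bonds of the vinyl group and the reacting chain. At the transition state we note C7-C1 with a bond order of 1.69 in the transition structure, C3-N5 with a bond order of 2.08 and N5-O9 with a bond order of 1.35.

Then come the new bonds. The right side of the board carries C7-C3 measuring 1.50 Å at the path's product end and C1-O9 measuring 1.46 Å at the path's end. Back at the saddle point, we note C7-C3 with a bond order of 0.26 at the saddle point and C7-C3 measuring 2.17 Å in the transition structure. The forecast of 2.20 Å for C7-C3 came out 0.03 Å too long. On the oxygen side we note C1-O9 with a bond order of 0.17 and C1-O9 measuring 2.34 Å at the transition state. The forecast of 2.40 Å for C1-O9 was 0.06 Å too long. A hydrogen bond that is not drawn joins a hydroxyl hydrogen to O9 at all three points.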